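`CC[c:8]1o[cH:3][cH:7][cH:5]1.O=C[C:6](Cl)=[CH2:4]`

The question is what exchanging the ethyl group on C8 of a furan for a bromine does to the barrier of its cycloaddition to `[CH2:4]=[C:6](Cl)C=O`.

In `CC[c:8]1o[cH:3][cH:7][cH:5]1` the ethyl group stands on C8, the ring carbon beside the oxygen that will bond to C4; `Br[c:8]1o[cH:3][cH:7][cH:5]1` carries a bromine on that same atom. The partner in both members, `O=C[C:6](Cl)=[CH2:4]`, has the chlorine and the aldehyde group on C6 and a bare methylene end at C4. C3, the other ring carbon beside the oxygen, carries only hydrogen. Two bonds form, C8-C4 and C3-C6, so the changed group sits directly on a reacting atom. In the ring, C5-C7 rises to a double bond, while C8-C5 and C7-C3 drop to single bonds. C4-C6 drops to a single bond as well.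

From the structures alone, the forecaster reasoned that the comparison would fall on the electronic effect of the group at C8. An ethyl group was expected to push electron density into the ring and raise its filled orbital. That push should also strengthen the interaction along the forming C3-C6 bond. A bromine should pull on balance, and that pull should lower the filled orbital and leave a poorer partner for the alkene. The forecaster concluded that the ethyl member would have the lower barrier, and it guessed a size for the gap as well.

What follows is electronic energy at ωB97M-V/def2-TZVP on geometries from B3LYP-D3(BJ)/def2-SVP in the gas phase wherever nothing else is named, with each barrier counted from the separated molecules. As to the direction of the effect, the blind forecast that the ethyl member would have the lower barrier holds: the barrier in electronic energy above the separated molecules at ωB97M-V/def2-TZVP//B3LYP-D3(BJ)/def2-SVP in the gas phase for the bromo member, 17.6 kcal/mol, is higher than that for the ethyl member, 16.2 kcal/mol. The blind forecast of 2.5 kcal/mol for the gap by which the ethyl member would lie below the other, both barriers taken in electronic energy above the separated molecules at ωB97M-V/def2-TZVP//B3LYP-D3(BJ)/def2-SVP in the gas phase, came out 1.1 kcal/mol too large, which counts as a hit. Going from the ethyl member to the bromo member, the barrier in electronic energy above the separated molecules at ωB97M-V/def2-TZVP//B3LYP-D3(BJ)/def2-SVP in the gas phase of the bromo member lies 1.4 kcal/mol above that of the ethyl member.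

Now the two transition states. The ethyl member's path is exo, with the aldehyde group s-cis to the C4-C6 bond and six reacting atoms in the ring; the bromo member's path is exo, with the aldehyde group s-cis to the C4-C6 bond and six reacting atoms in the ring. The group stands on C8. The bond to ask about is therefore C8-C4, and beside it C3-C6, the new bond at the far end of the ring. By bond order is meant the Wiberg bond order in the IAO basis, at B3LYP-D3(BJ)/def2-SVP. At the transition state of the ethyl member, C8-C4 is further along than C3-C6, and C8-C4 is further along than C3-C6 at the transition state of the bromo member. How far each forming bond has come, and how evenly the pair changes, is the next point. The two members are about the same in the mean share of their change in bond order that the two forming bonds have made, the share of its change in bond order that C8-C4 has made, the share of its change in bond order that C3-C6 has made and the synchronicity, all at the transition state. On the position along the path, the transition state is central in both members.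

The step ends in `CC[C@@:8]12[CH:5]=[CH:7][C@@H:3](O1)[C@@:6](Cl)(C=O)[CH2:4]2` for the ethyl member and in `O=C[C@@:6]1(Cl)[CH2:4][C@:8]2(Br)[CH:5]=[CH:7][C@H:3]1O2` for the bromo member, each with an oxygen bridge between C8 and C3. For these two end points, the reaction energy in electronic energy between the separate, relaxed molecules of the two sides at ωB97M-V/def2-TZVP//B3LYP-D3(BJ)/def2-SVP in the gas phase for the bromo member, -16.5 kcal/mol, is lower than that for the ethyl member, -15.0 kcal/mol. For the method that supplied the geometries, the barrier in electronic energy above the separated molecules at B3LYP-D3(BJ)/def2-SVP in the gas phase for the bromo member, 12.3 kcal/mol, is higher than that for the ethyl member, 11.1 kcal/mol.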